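Which groups sit on or next to the reacting atoms? The drawing answers that: `C[N:2](N)[C:1](C)(C)[C:4](=O)[OH:3]>>C[N:2](N)[C:4](=O)[C:1](C)(C)[OH:3]`.

A class here gathers steps in which the same bonds change; in this step a carbon-nitrogen bond forms, a carbon-oxygen bond forms, a carbon-nitrogen bond breaks and a carbon-oxygen bond breaks; its fellow members are steps that start from one molecule, from two public data sets, recomputed here. For the class it counts which bonds change and which of them share an atom, nothing else in the molecule; no member has more than 10 non-hydrogen atoms.

What is the reactant? It is a carboxylic acid with a hydrazine unit on the carbon next to the acid group. C1 carries two methyl groups as well as N2 and the acid carbon C4, so it bears no hydrogen. N2 carries a methyl group and an amino group as well as C1. C4 carries a doubly bonded oxygen and the hydroxyl oxygen O3, and O3 holds the acid's hydrogen.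

Which bonds change? Two bonds break and two form, and N2 and O3 exchange their carbons: C1-N2 and C4-O3 break, N2-C4 and C1-O3 form.

What shape do the reacting atoms take on the way? At the saddle point C1, N2, C4 and O3 form a ring of four atoms.

What is new in the product? The new N2-C4 bond makes it a hydrazide, with the carbonyl carbon C4 on N2. The new C1-O3 bond makes C1 a tertiary alcohol carbon bearing the hydroxyl group.

Gas phase, electronic energies, barriers from the minimum at the reactant end of the path; the geometries come from B3LYP-D3(BJ)/def2-SVP.

The barrier of this step: 73.5 kcal/mol at B3LYP/def2-SVP; 74.7 kcal/mol at B3LYP-D3(BJ)/def2-SVP; the move, +1.2 kcal/mol. The 107 steps of its class computed alike show -0.2 kcal/mol in the median for that change, eight of ten between -0.8 kcal/mol and +0.3 kcal/mol: this step lies over the upper end of that span. In the median the class hardly moves, by -0.2 kcal/mol: what matters is the allowance; for a next step of this class computed alike, add the class's median to its barrier at B3LYP/def2-SVP and allow 0.6 kcal/mol either way for the barrier at B3LYP-D3(BJ)/def2-SVP: in the class itself that held for eight of ten or more of the steps. If nothing is added, this step's barrier at B3LYP/def2-SVP is 1.2 kcal/mol off the one at B3LYP-D3(BJ)/def2-SVP; adding the median gives 73.3 kcal/mol and leaves 1.4 kcal/mol: outside the allowance; on this step the median added makes the miss larger, not smaller. The 107 steps counted include this step.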